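What has to happen to the atoms in `CC(=O)OC[C:5]#[C:9][CH2:6][O:4][S:2]c1ccccc1>>CC(=O)OC[C:5](=[C:9]=[CH2:6])[S@@:2](c1ccccc1)=[O:4]`, and what does each side look like?

C5-S2 has to form and C6-O4 has to break. The step drawn here, read from left to right, is a [2,3]-sigmatropic rearrangement of a propargylic sulfenate to an allenyl sulfoxide.

On the left stands the sulfenate. S2 carries a phenyl ring and is joined to O4, and O4 is joined to the methylene carbon C6. C6 is bonded to C9, one end of the triple bond C5-C9. The other end, C5, bears a second methylene group, and the oxygen on that group belongs to an acetate ester.

On the right stands the allenyl sulfoxide. S2 has three neighbours here: the phenyl ring, O4 and C5, and it is drawn with a defined configuration. O4 is a terminal oxygen on sulfur, and O4-S2 rises to a double bond. C6 has parted from O4 and is the methylene end of the allene, carrying its two hydrogens. C9-C6 rises to a double bond. C5-C9, a triple bond on the left, is a double bond on the right. C9 stands between the two double bonds and has no substituent of its own. C5 carries S2 and the methylene group with the ester. At the transition state, C5, C9, C6, O4 and S2 form a ring of five atoms.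

Electronic energies in the gas phase are used throughout; the geometries come from B3LYP-D3(BJ)/def2-SVP and stay the same at both levels; by reaction energy is meant the difference between the reactant and the product, each at its lowest located minimum. The reaction energy of this step is -3.0 kcal/mol at M06-2X/def2-TZVP, -5.8 kcal/mol at ωB97M-V/def2-TZVP: the reaction energy shifts by -2.8 kcal/mol. Among the 138 steps counted for this class, the shift has its median at -2.6 kcal/mol; -3.4 kcal/mol to -1.9 kcal/mol holds eight of ten; this step is among those counted and lies inside that span. For a further step in this class, take 2.6 kcal/mol off the value at M06-2X/def2-TZVP, and the result estimates that step's reaction energy at ωB97M-V/def2-TZVP, usually to within 0.8 kcal/mol, as far as that span reaches from the median; such a margin covers the move from one level to the other and says nothing of the error left at the second. Applied to this step, the rule turns -3.0 kcal/mol into -5.6 kcal/mol (less 2.6 kcal/mol), where ωB97M-V/def2-TZVP gives -5.8 kcal/mol; the two values lie 0.2 kcal/mol apart, inside the margin; without the median shift the two values lie 2.8 kcal/mol apart.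

How often such an estimate holds was counted on some computed cases of the class; for further cases it may hold less often.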